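In the reaction `C[Si](C)(C)[C:8]1=[CH:3][C@@H:7](C)[O:1]1>>C[Si](C)(C)[C:8](/[CH:3]=[CH:7]/C)=[O:1]`, a trimethylsilyl group sits directly on C8, a methyl group and a hydrogen sit on C7, C3 bears one hydrogen, and O1 bears no substituent. As drawn, from left to right, this step is a four-electron ring opening of a 2H-oxete. The reactant, `C[C@@H:7]1[CH:3]=[C:8]([Si](C)(C)C)[O:1]1`, is a four-membered ring of one oxygen and three carbons. Its ring runs from O1 to C7, from C7 to C3, from C3 to C8 and from C8 back to O1. The one double bond of the ring joins C8 and C3. C8 has three partners: C3 through that double bond, O1, and the silicon of the trimethylsilyl group. C7 is the one saturated ring carbon and the one stereocentre of the molecule; its neighbours are O1, C3, the methyl group and the hydrogen. O1 thus bridges a saturated carbon and an alkene carbon. One bond breaks: O1-C7 breaks, and the ring is lost with it. No new pair of atoms is joined. The other three changes are changes of order between atoms that stay bonded: O1-C8 rises to a double bond, C3-C7 rises to a double bond, and C8-C3 drops to a single bond. No bond to silicon and no bond to the methyl group stands among the changes. The product, `C/[CH:7]=[CH:3]/[C:8](=[O:1])[Si](C)(C)C`, is an open-chain acylsilane: C8 is now a carbonyl carbon bearing the trimethylsilyl group, O1 is a carbonyl oxygen, and C7, no longer a stereocentre, is an alkene carbon bearing the methyl group and the hydrogen; the alkene between C3 and C7 is drawn trans. B3LYP-D3(BJ)/def2-SVP, gas phase, for energies, geometries and harmonic frequencies alike; in this class one molecule passes through the saddle point, and both barriers count from the reactant at its lowest located minimum. The energy that vibrations keep at absolute zero, the zero-point energy, differs between starting point and saddle point: that difference is added. The barrier goes from 24.7 kcal/mol in electronic energy to 22.8 kcal/mol with zero-point energy: by -1.9 kcal/mol. 212 reactions of the class are counted: their median correction is -1.8 kcal/mol, and four of five run from -2.0 kcal/mol to -1.3 kcal/mol. A margin of 0.5 kcal/mol around the electronic barrier less 1.8 kcal/mol took in at least four in five of these reactions: keep it for a further reaction. Here: 24.7 kcal/mol less 1.8 kcal/mol leaves 22.9 kcal/mol, against 22.8 kcal/mol computed: 0.1 kcal/mol apart, inside the margin.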